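How far can the median barrier of a class stand in for the barrier of one reaction that belongs to it? Here is a case to try that on, starting from the drawings alone.

The reactant is `Nc1cc(O)c(N)[nH]1`, a five-membered ring holding one nitrogen and four carbons. With labels it reads `N[c:8]1[nH][c:2](N)[c:9](O)[cH:6]1`. C8 and C2 are the two carbons next to the ring nitrogen, and both carry an amino group. C9 bears the hydroxyl group and C6 bears a hydrogen. The product is `N[C@:8]12[CH:6]=[C:9](O)[C@@:2]1(N)N2`. In it C2-C8 forms as a new bond across the ring. C2, C8 and the nitrogen between them now make a three-membered ring, while C2, C9, C6 and C8 make a four-membered ring fused to it. In the product drawing the one remaining double bond lies between C9 and C6, and both C2 and C8 have become carbons with four single bonds. At the saddle point the reacting atoms C2 and C8 form a ring of three atoms with the bridging nitrogen, and on the question of where along the path it lies, this is a central transition state.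

To what set of relatives does this step belong? What makes these reactions one class: C2-C8 forms, and C2-C9 and C9-C6 and C8-C6 change their bond order; one reactant molecule; the RGD1 data set, computed anew at B3LYP-D3(BJ)/def2-SVP. Nothing else is shared by rule. The numbers of the class are counted over the 37 reactions of this class from the RGD1 data set that we have computed anew, each with a path of our own that joins its two ends.

Before the energies, the convention: the level is ωB97M-V/def2-TZVP//B3LYP-D3(BJ)/def2-SVP in the gas phase and the energies are given in electronic energy, unless something else is named; a barrier is counted from the minimum at the reactant end of the path. Across that set the calculations give a median barrier of the class of 84.2 kcal/mol in electronic energy above the minimum at the reactant end of the path. The spread around it is marked at one end by a 10th-percentile barrier of the class of 80.1 kcal/mol. At the other end stands a 90th-percentile barrier of the class of 96.4 kcal/mol. How much energy does the ring closure store in the product? For the set the answer is a median reaction energy of the class of 66.3 kcal/mol in electronic energy.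

What does the card say for our diaminopyrrole before its own saddle point is known? Here the class card's estimate of 84.4 kcal/mol for the barrier in electronic energy above the minimum at the reactant end of the path at ωB97M-V/def2-TZVP//B3LYP-D3(BJ)/def2-SVP in the gas phase, made without this reaction, came out 5.4 kcal/mol too high. How good is this way of estimating over the whole set? Its test yields a mean absolute error of 6.6 kcal/mol for the card's own estimate of the barrier in electronic energy (the median of the other members), each member left out in turn.

Now the reaction's own result. The saddle point found for it corresponds to a barrier of 79.0 kcal/mol in electronic energy above the minimum at the reactant end of the path at ωB97M-V/def2-TZVP//B3LYP-D3(BJ)/def2-SVP in the gas phase. For the bicyclic product the same calculation yields a reaction energy of 64.9 kcal/mol in electronic energy between the minima at the two ends of the path at ωB97M-V/def2-TZVP//B3LYP-D3(BJ)/def2-SVP in the gas phase.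

One question is left: how close have C2 and C8 come when the top of the path is reached? The set shows a median C2-C8 length of 1.88 Å at the transition states of the class, along with a 10th-percentile C2-C8 length of 1.85 Å. For this reaction, the class card's estimate of 1.89 Å for C2-C8 at the transition state, made without this reaction, came out 0.04 Å too long. The optimised saddle point itself has C2-C8 at 1.85 Å at the transition state.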